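Start with what the drawings show. In `C/[N+:1]([CH2-:3])=[CH:5]\C#N` the positively charged nitrogen N1 carries a methyl group and lies between two carbons. C3 is a bare methylene end that bears the formal negative charge. C5 is drawn doubly bonded to N1 and holds one hydrogen and a cyano group. In `C[C:4]#[C:6]C#N` the triple bond runs between C4 and C6. C4 carries a methyl group, C6 a cyano group. Each of the two reacting carbons of the alkyne thus has one substituent, and the two substituents differ.

What has to happen to reach `C[N:1]1[CH2:3][C:4](C)=[C:6](C#N)[C@H:5]1C#N`? The product is a five-membered ring holding one nitrogen and four carbons. C3-C4 forms, joining the methylene end to the methyl-bearing alkyne carbon. C5-C6 forms, joining the two carbons that each carry a cyano group. The link between C4 and C6, drawn triple in the alkyne, is drawn double in the ring, and N1-C5 drops from a double to a single bond. C5 becomes a stereocentre with four different neighbours.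

Three questions are open. Where along the path does the transition state lie? How high is it? And how long are the two new bonds at the top and at the product end?

Some conventions are needed for what comes next: bond orders are Wiberg bond orders in the IAO basis, and what follows is electronic energy at B3LYP-D3(BJ)/def2-SVP in the gas phase wherever nothing else is named, with each barrier counted from the complex of the two partners.

Where is the saddle point? In the calculation, the transition state lies at 24% of the stretch of the path in which the bonds change. Judged by how far the bond changes have come, the transition state is early. As to the form of the profile, the path has a single stage.

What do the two contacts between the partners look like close to that place? The distances to watch are the one from the methylene end to C4 and the one between the two cyano-bearing carbons. 25% into the stretch of the path in which the bonds change, the electronic energy at B3LYP-D3(BJ)/def2-SVP in the gas phase stands at 3.8 kcal/mol above the complex of the two partners; C5-C6 is 2.64 Å long (bond order 0.15), C3-C4 is 2.31 Å long (0.26).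

How high is the climb? The optimised structures yield a barrier in electronic energy above the complex of the two partners at B3LYP-D3(BJ)/def2-SVP in the gas phase that comes to 3.8 kcal/mol. A single-point energy on the same geometries returns a barrier in electronic energy above the complex of the two partners at ωB97M-V/def2-TZVP//B3LYP-D3(BJ)/def2-SVP in the gas phase that comes to 5.6 kcal/mol.

How does each new bond proceed beyond the top? Each has its own midpoint on the path. For the bond at the methylene end, C3-C4 reaches half of its change at 39% of the stretch of the path in which the bonds change. For the bond between the cyano-bearing carbons, C5-C6 reaches half of its change at 61% of that stretch.

What remains is the product end of the path. There the ring atoms are all in place, and the things to look at are the lengths of the two new links, their bond orders, and the energy relative to the complex. 98% into the stretch of the path in which the bonds change, the electronic energy at B3LYP-D3(BJ)/def2-SVP in the gas phase stands at 50.3 kcal/mol below the complex of the two partners; C5-C6 is 1.63 Å long (bond order 0.89), C3-C4 is 1.53 Å long (0.98).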